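One carbon radical meets one ring carbon: how large is the barrier? The reaction as drawn is `c1c(c(OC)cc(c1)N)S(=O)(NC(=O)CO[c:5]1ccc2c([cH:8]1)cc(OC)cc2)=O.[CH3:9]>>c12c(ccc(OC)c1)C=C[C:5]([C@H:8]2[CH3:9])OCC(NS(=O)(c1ccc(cc1OC)N)=O)=O`. The drawing shows an attack of a small carbon radical on a carbon of a six-membered aromatic ring.

Start with the structures. The methyl radical carries its unpaired electron on C9, and C9 bonds to C8, a ring carbon that bears a hydrogen. One bond forms, C8-C9, and none breaks as drawn. C8 has C5 as a neighbour, and C5 carries the oxygen of the side chain, which runs on through an amide carbonyl to a sulfonyl group and a separate benzene ring. A methoxy group sits on the other ring of the fused pair. In the product C8 is a saturated carbon with a hydrogen and a methyl group, C5 is the radical centre, and C5-C8 falls to a single bond.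

Two things have to be known about the transition state. How far apart are C8 and C9 there? And how much has the ring bond C5-C8 changed? The forming bond appears as C8-C9 at 2.28 Å at the transition state and C8-C9 at 1.54 Å at the path's product end. For the ring bond the computation shows C5-C8 at 1.37 Å at the path's start, C5-C8 at 1.39 Å at the saddle point and C5-C8 at 1.50 Å at the product end.

What does reaching that geometry cost? One convention comes in here: barriers count from the isolated molecules, as gas-phase electronic energy. Coordinates and energies are those of OrbMol v2 (a neural network potential). This step carries a barrier of 5.6 kcal/mol. And where does the step finish? The calculation shows a -29.4 kcal/mol reaction energy between the separated, relaxed molecules of both sides. The path was traced from one initial conformer. The potential was trained to match ωB97M-V/def2-TZVPD. To agree with DFT on steps of this kind, the energy of the separated reactants was raised by four tenths of a kcal/mol.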